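Two bonds have to be made in `C=CC[N:2]=[N+:9]=[N-:4].FC[C:8]#[CH:3]>>C=CC[n:2]1[n:9][n:4][c:8](CF)[cH:3]1`: N2-C3 and N4-C8. No bond is drawn as breaking: N2, N9 and N4 stay linked as a chain, and C3 stays bonded to C8. The new bonds join the two ends of that chain to the two carbons, so a five-membered ring closes, with its atoms in the sequence N2, N9, N4, C8, C3. The azide carries a formal positive charge on N9 and a formal negative charge on N4; the ring as drawn carries neither. N2 holds the chain with the terminal carbon-carbon double bond, and that double bond is drawn alike on both sides. C8 bears the fluoromethyl group and C3 bears hydrogen, so in the ring the fluoromethyl-bearing carbon stands next to N4, and the hydrogen-bearing carbon next to N2. As drawn, from left to right, this step is a 1,3-dipolar cycloaddition of an azide to an alkyne.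

The saddle point of this step and the minima on both sides were optimised at B3LYP-D3(BJ)/def2-SVP; every other level is a single point on those structures. How high does the saddle point stand at the level of its own optimisation? What barrier does each other level assign to that saddle point, and what reaction energy to those minima? How far does each barrier stand from the value at the level of the optimisation?

What follows is electronic energy at B3LYP-D3(BJ)/def2-SVP in the gas phase, with each barrier counted from the separated molecules, wherever nothing else is named. The step carries a barrier of 11.1 kcal/mol above the separated molecules, in electronic energy at B3LYP-D3(BJ)/def2-SVP in the gas phase. A single point with another basis set for the same functional yields a barrier of 10.4 kcal/mol above the separated molecules, in electronic energy at B3LYP-D3(BJ)/6-31G(d)//B3LYP-D3(BJ)/def2-SVP in the gas phase. A second functional, on the basis set of the optimisation, yields a barrier of 10.6 kcal/mol above the separated molecules, in electronic energy at PBE0-D3(BJ)/def2-SVP//B3LYP-D3(BJ)/def2-SVP in the gas phase. Next comes a third functional, which gives a barrier of 16.9 kcal/mol above the separated molecules, in electronic energy at ωB97X-D/6-311+G(d,p)//B3LYP-D3(BJ)/def2-SVP in the gas phase. On its other basis set, that third functional gives a barrier of 19.1 kcal/mol above the separated molecules, in electronic energy at ωB97X-D/def2-TZVP//B3LYP-D3(BJ)/def2-SVP in the gas phase.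

Now the reaction energies, in the same sequence of levels. The step has a reaction energy that comes to -77.5 kcal/mol between the separate, relaxed molecules of the two sides, in electronic energy at B3LYP-D3(BJ)/def2-SVP in the gas phase. The single point with the other basis set has a reaction energy that comes to -78.7 kcal/mol between the separate, relaxed molecules of the two sides, in electronic energy at B3LYP-D3(BJ)/6-31G(d)//B3LYP-D3(BJ)/def2-SVP in the gas phase. The second functional brings a reaction energy that comes to -87.2 kcal/mol between the separate, relaxed molecules of the two sides, in electronic energy at PBE0-D3(BJ)/def2-SVP//B3LYP-D3(BJ)/def2-SVP in the gas phase. The third functional brings a reaction energy that comes to -78.2 kcal/mol between the separate, relaxed molecules of the two sides, in electronic energy at ωB97X-D/6-311+G(d,p)//B3LYP-D3(BJ)/def2-SVP in the gas phase. On its other basis set, the entry is a reaction energy that comes to -76.2 kcal/mol between the separate, relaxed molecules of the two sides, in electronic energy at ωB97X-D/def2-TZVP//B3LYP-D3(BJ)/def2-SVP in the gas phase.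

What remains is the distance of each barrier from the value at the level of the optimisation. For the single point with the other basis set, in electronic energy in the gas phase, the change from B3LYP-D3(BJ)/def2-SVP to B3LYP-D3(BJ)/6-31G(d)//B3LYP-D3(BJ)/def2-SVP moves the barrier, counted from the separated molecules, by 0.7 kcal/mol: the two values count as about the same. For the second functional, in electronic energy in the gas phase, the change from B3LYP-D3(BJ)/def2-SVP to PBE0-D3(BJ)/def2-SVP//B3LYP-D3(BJ)/def2-SVP moves the barrier, counted from the separated molecules, by 0.5 kcal/mol: the two values count as about the same. For the third functional, in electronic energy in the gas phase, the change from B3LYP-D3(BJ)/def2-SVP to ωB97X-D/6-311+G(d,p)//B3LYP-D3(BJ)/def2-SVP raises the barrier, counted from the separated molecules, by 5.8 kcal/mol. On the other basis set of that functional, in electronic energy in the gas phase, the change from B3LYP-D3(BJ)/def2-SVP to ωB97X-D/def2-TZVP//B3LYP-D3(BJ)/def2-SVP raises the barrier, counted from the separated molecules, by 8.0 kcal/mol.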